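Student: How close can one get to the barrier and the saddle-point geometry of this cycloaddition from the drawn structures alone?

Let us begin with what the forecaster could see and what it could not. It had the two drawn reactants, the drawn product, the list of bonds that change, and the method by which the answer would be judged. It had no energy, no length and no bond order from the calculation. To fix the names: partner A is `[CH:3]#[N+:1][NH-:5]`, which bears N1, C3 and N5, and partner B is `[CH2:8]=[CH:6]CN1C(=O)C=CC1=O`, which bears C6 and C8. The whole step, with its labels, is `[CH:3]#[N+:1][NH-:5].O=C1C=CC(=O)N1C[CH:6]=[CH2:8]>>O=C1C=CC(=O)N1C[C@@H:6]1[CH:3]=[N:1][NH:5][CH2:8]1`. Reading the drawing, C3-C6 forms and N5-C8 forms, so a ring of five atoms closes in the product. The ring that carries the two carbonyl groups appears unchanged on both sides of the arrow.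

Now the reasoning. The forecaster reasoned that the three-atom partner is a high-energy, reactive species, so that even a plain terminal alkene should meet it at little cost. It thought that this pairing of ends is not the best available, because the carbon end of the three-atom unit would rather seek the unsubstituted methylene end. The barrier was therefore expected to sit somewhat above that of the other orientation. The forecaster argued that two new single bonds are bought at the price of one pi bond and the cumulated system, so that heat should be released in plenty. From that it expected an early transition state with both forming bonds still long. The forecaster pictured the carbon end engaging the alkene ahead of the nitrogen end, and it expected the carbon-carbon contact to be the shorter of the two.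

Then comes the calculation, and the geometry is the place to start. At the optimised saddle point, where the reacting atoms make a ring of five, one finds C3-C6 measuring 2.34 Å at the transition state. On that distance, the forecast of 2.25 Å for C3-C6 was 0.09 Å too short, which counts as a hit. The other contact is N5-C8 measuring 2.36 Å. The forecast of 2.45 Å for N5-C8 was 0.09 Å too long, which counts as a hit.

The next question is how far the bonding has come at that point. A word on definitions is needed here: the bond orders are of Wiberg's kind, in the IAO basis and the charges are IAO charges, at B3LYP-D3(BJ)/def2-SVP. For the carbon-carbon contact, C3-C6 has made 26% of its change in bond order at the transition state, and for its nitrogen-carbon counterpart, N5-C8 has made 25% of its change in bond order. As to where the saddle point lies on the way from reactants to product, the blind forecast that the transition state would be early holds: the saddle point is early.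

What remains is the height of the climb, and that needs a convention: barriers are counted from the separated molecules; unless something else is named they are given in enthalpy, in the gas phase, at ωB97M-V/def2-TZVP//B3LYP-D3(BJ)/def2-SVP. The heat of the step comes out as a -65.3 kcal/mol reaction energy in enthalpy between the separate, relaxed molecules of the two sides at ωB97M-V/def2-TZVP//B3LYP-D3(BJ)/def2-SVP in the gas phase. The computed path passes over a barrier of 7.4 kcal/mol in enthalpy above the separated molecules at ωB97M-V/def2-TZVP//B3LYP-D3(BJ)/def2-SVP in the gas phase. Set against that figure, the blind forecast of 11.5 kcal/mol for the barrier in enthalpy above the separated molecules at ωB97M-V/def2-TZVP//B3LYP-D3(BJ)/def2-SVP in the gas phase was 4.1 kcal/mol too high.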